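`C[Si](C)(C)C[CH:4]1[CH2:3][C:9](=O)[CH2:7]1>>C[Si](C)(C)C[CH:4]=[CH2:7].O=[C:9]=[CH2:3]`

`O=[C:9]1[CH2:3][CH:4](Br)[CH2:7]1>>O=[C:9]=[CH2:3].Br[CH:4]=[CH2:7]`

Taken from left to right as drawn, each of the two reactions is a [2+2] cycloreversion of a cyclobutanone to a ketene and an alkene.

The single change between the two structures is the group on C4: a (trimethylsilyl)methyl group in the (trimethylsilyl)methyl member, a bromine atom in the bromo member. The left-hand side of each reaction holds one molecule, with a ring of four carbon atoms, one of them a carbonyl carbon. In that ring C9, the carbonyl carbon, is bonded to C3 and C7, and C4 is bonded to C3 and C7 as well. The right-hand side holds two open-chain molecules. One is the ketene, made up of C3, C9 and the oxygen; the other is the alkene, made up of C4, C7 and the group. C3-C4 breaks and C7-C9 breaks, and the ring is gone. C3-C9 rises to a double bond, and C4-C7 rises to a double bond. The changed group sits directly on C4, an atom whose bonds change, on both sides: on the left C4 is a ring carbon, on the right an alkene carbon. In the bromo member the bromine itself is bonded to C4. In the (trimethylsilyl)methyl member a methylene carbon is bonded to C4, and the silicon is bonded to that methylene carbon, one atom off from C4.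

Both reaction energies are defined alike: the difference between the separate, relaxed molecules of the two sides, with the left-hand side subtracted; a difference of 1.0 kcal/mol or less is too close to call; above that, the lower reaction energy is the more negative or less positive one; only the kind of energy changes; level and medium stay B3LYP-D3(BJ)/def2-SVP and the gas phase; structures are not part of the comparison: reactants and products are those of B3LYP-D3(BJ)/def2-SVP, and so are the harmonic frequencies; free energy is meant at 298.15 K, with each molecule as an ideal gas at 1 atm; one molecule ends as two in both reactions: translation and rotation are gained at the cost of vibration, a gain of entropy that the free energy counts and the electronic energy does not.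

In electronic energy the reaction energy of the (trimethylsilyl)methyl member is 25.4 kcal/mol and that of the bromo member 27.7 kcal/mol; the difference comes to 2.3 kcal/mol, and the lower value belongs to the (trimethylsilyl)methyl member.

The (trimethylsilyl)methyl member has a reaction energy of 8.8 kcal/mol in free energy, the bromo member one of 11.5 kcal/mol, so that the (trimethylsilyl)methyl member lies 2.7 kcal/mol lower.

The difference, the bromo member's reaction energy less the (trimethylsilyl)methyl member's, is what a formal exchange would cost or give: the bromo member's reaction forwards together with the (trimethylsilyl)methyl member's backwards.

Between electronic energy and free energy the shifts in reaction energy are -16.6 kcal/mol for the (trimethylsilyl)methyl member, -16.2 kcal/mol for the bromo member; the difference was +2.3 kcal/mol and becomes +2.7 kcal/mol: a change of 0.4 kcal/mol.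

In this class, where 49 pairs of 48 reactions are counted, a pair's difference changes by a median of 0.4 kcal/mol, against 16.2 kcal/mol for a reaction energy alone, both as sizes; in eight pairs out of ten the change is 0.7 kcal/mol or less; for the 38 pairs that can be ranked in electronic energy, the ranking in free energy is the same in 38, reversed in none and too close to call in none; this pair is one of the pairs counted for the class.

For a pair of the class that was not counted, carry the difference in electronic energy over unchanged; eight times out of ten the difference in free energy lies within 0.7 kcal/mol of that; of the 38 ranked pairs the ranking survives in 38; one reaction energy alone shifts by 16.2 kcal/mol in the median, at least double the 0.4 kcal/mol of a difference; agreement between the two settings is counted; the accuracy of the harmonic treatment is a separate matter.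

This pair's own difference changes by 0.4 kcal/mol between the two settings, within the rule's 0.7 kcal/mol; and the (trimethylsilyl)methyl member keeps the lower reaction energy from electronic energy to free energy.

How often such an estimate holds was counted on some computed cases of the class; for further cases it may hold less often.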